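`CO[B:1](OC)[CH2:9][CH:4]=[CH2:2].C[CH:6]=[O:7]`

Which groups sit on the reacting atoms? Boron B1 carries two methoxy groups and the carbonyl carbon C6 carries a methyl group in the step `CO[B:1](OC)[CH2:9][CH:4]=[CH2:2].C[CH:6]=[O:7]>>CO[B:1](OC)[O:7][C@H:6](C)[CH2:2][CH:4]=[CH2:9]`.

As drawn, from left to right, this step is an allylboration of an aldehyde.

What are the two molecules on the left? `[CH2:2]=[CH:4][CH2:9][B:1](OC)OC` is a boron compound whose third substituent is an allyl chain, bound to B1 through its methylene carbon C9; the chain ends in the terminal methylene carbon C2, with C4 between the two. `C[CH:6]=[O:7]` is acetaldehyde, in which C6 bears the carbonyl oxygen O7.

What stands on the right? There is one molecule, `[CH2:9]=[CH:4][CH2:2][C@@H:6](C)[O:7][B:1](OC)OC`, a borate ester in which the oxygen O7 links B1 to C6. The allyl chain now hangs on C6 through C2, the chain end that held no bond to boron, and C9 has become the terminal methylene carbon. C6 is drawn as a stereocentre, with one configuration.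

Which bonds are new and which are gone? Two bonds form, C2-C6 and B1-O7. One bond breaks, C9-B1.

What becomes of the double bonds of the two reactants? C4-C9 rises to a double bond. C2-C4 drops to a single bond, and O7-C6 drops to a single bond.

Everything here is at B3LYP-D3(BJ)/def2-SVP in the gas phase, the geometries and harmonic frequencies too; in this class two molecules become one; both reaction energies are taken between the separate, relaxed molecules of the two sides, the reactant side's energy being taken off the product side's.

The electronic reaction energy of this step, -45.9 kcal/mol, becomes -41.8 kcal/mol with zero-point energy: the correction amounts to +4.1 kcal/mol.

The correction is a change in zero-point energy, the energy that every vibration keeps even at absolute zero: where two molecules join, part of their translation and rotation turns into new vibrations, which add to the product side's zero-point energy.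

Taking every class together, over 22,029 computed steps in which two molecules become one, none larger than 28 non-hydrogen atoms, the corrections centre on a median of +4.5 kcal/mol, with four in five between +3.4 kcal/mol and +5.6 kcal/mol; without a class to go by, the estimate is the electronic reaction energy plus 4.5 kcal/mol, give or take 1.1 kcal/mol. That count is mostly of cycloadditions, though, and a whole class of any kind can lie outside its margin.

Within the class, over 98 counted steps, the correction has its median at +4.0 kcal/mol; +3.3 kcal/mol to +4.6 kcal/mol holds four of five; this step's own correction lies inside that range.

The reaction energy with zero-point energy of a further step of this class is estimated by its electronic reaction energy plus 4.0 kcal/mol, the margin being 0.7 kcal/mol, as far as that range reaches from the median; neither margin says how accurate a reaction energy is at this level: each measures the spread of the correction.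

For this step the count of molecules alone leads to -41.4 kcal/mol, the calculation to -41.8 kcal/mol: a gap of 0.4 kcal/mol, inside the count's margin of 1.1 kcal/mol.

The class's rule yields -45.9 kcal/mol plus 4.0 kcal/mol, that is -41.9 kcal/mol, and leaves 0.1 kcal/mol to the computed -41.8 kcal/mol: inside the class's margin of 0.7 kcal/mol; here the class's rule comes nearer.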